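`C[N:5]=[O:7].O[C:1](O)=[O:6]`

Two bonds have to be made. N5-O6 forms and O7-C1 forms, and nothing in the drawing is cut outright. N5 and O7 are the two ends of the nitroso double bond in `C[N:5]=[O:7]`, where N5 also carries a methyl group. C1 and O6 are the two ends of the carbonyl double bond in `O[C:1](O)=[O:6]`, where C1 also carries two hydroxyl groups.

What comes of joining the two double bonds end to end? The product is `C[N:5]1[O:7][C:1](O)(O)[O:6]1`, a ring of four atoms that runs N5, O7, C1, O6 and back to N5. In the drawn product N5-O7 drops to a single bond, and C1-O6 drops to a single bond as well. The methyl group stays on N5 and both hydroxyl groups stay on C1. The reacting atoms at the transition state make up the same ring of four.

Several things are open. How long are the two new contacts at a given place along the path, and what bond order goes with each length? Where on the path does the transition state lie? Does the change of bonds come in one stage or in two? How high is the top?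

To speak of these things two conventions are needed. For the energies, what follows is electronic energy at B3LYP-D3(BJ)/def2-SVP in the gas phase wherever nothing else is named, with each barrier counted from the complex of the two partners. For the bonding, the bond orders are of Wiberg's kind, in the IAO basis and the charges are IAO charges.

The place to begin looking is on the reactant side of the top, at the two gaps across the ring, nitrogen to carbonyl oxygen and nitroso oxygen to carbon. The calculation gives them as follows: 27% into the stretch of the path in which the bonds change, the electronic energy at B3LYP-D3(BJ)/def2-SVP in the gas phase stands at 44.1 kcal/mol above the complex of the two partners; N5-O6 is 1.96 Å long (bond order 0.16), O7-C1 is 2.08 Å long (0.08).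

Where does the transition state come? According to the calculation, the transition state comes at 61% of the stretch of the path in which the bonds change. As for its character, judged by how far the bond changes have come, the transition state is central.

How do the two new bonds mark their own progress? For the one at nitrogen, N5-O6 is half changed at 54% of the stretch of the path in which the bonds change. For the one at carbon, O7-C1 is half changed at 62% of that stretch.

Is there a pause anywhere between the two ring closures? The calculation finds that along the path the bonds change in one stage.

The next thing to look at is the product side of the top, again at the same two contacts across the ring and at the energy that goes with them. There the calculation gives this: 77% into the stretch of the path in which the bonds change, the electronic energy at B3LYP-D3(BJ)/def2-SVP in the gas phase stands at 62.4 kcal/mol above the complex of the two partners; N5-O6 is 1.66 Å long (bond order 0.78), O7-C1 is 1.67 Å long (0.62).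

How high is the top itself? At the level of the geometry the calculation gives a barrier of 67.1 kcal/mol in electronic energy above the complex of the two partners at B3LYP-D3(BJ)/def2-SVP in the gas phase. On the same geometries, the second level gives a barrier of 64.7 kcal/mol in electronic energy above the complex of the two partners at ωB97M-V/def2-TZVP//B3LYP-D3(BJ)/def2-SVP in the gas phase.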